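The forecaster had the drawn structures, the bonds that change, the level, the medium and the question in front of it. It had no number from the calculation, neither a length nor an energy.

The step as drawn, with labels on the reacting atoms, is `COC(=O)[C:8]1=[CH:4][C@@H:9]2[C@@H](c3ncco3)C[C@H:1]1[O:7][C:2]2=O>>COC(=O)[C:8]1=[CH:1]C[C@H](c2ncco2)[CH:9]=[CH:4]1.O=[C:2]=[O:7]`. As drawn, from left to right, this step is a retro-Diels-Alder loss of carbon dioxide from the bicyclic adduct of a 2-pyrone and an alkene.

The reactant is a six-membered carbon ring spanned by a lactone bridge. C8 bears the ester group and is double-bonded to C4. C4 is joined to C9, and C9 carries C2, the carbonyl carbon of the bridge. C2 is joined to O7, O7 is joined to C1, and C1 is a neighbour of C8. The oxazole ring stands on the ring carbon next to C9. Two bonds break, C9-C2 and C1-O7, and C2 and O7 leave as part of carbon dioxide. O7-C2 rises to a double bond. In the remaining ring, C9-C4 rises to a double bond, C8-C1 rises to a double bond and C4-C8 drops to a single bond. What stays is a cyclohexadiene with the ester group on C8.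

Which bond should give way more easily? The forecaster reasoned that C1-O7 would be the weaker of the two. It reasoned that O7 would leave as one end of the forming carbon dioxide. It thought that C1, beside the alkene with the ester, could spread positive character. The forecaster argued that a carbon-carbon bond would need more stretching than a carbon-oxygen bond for the same degree of breaking. C9-C2 would therefore be the longer of the two at the transition state, and C1-O7 the shorter. On the energy, the forecaster reasoned that the very stable departing carbon dioxide would ease the barrier. It thought that the diene conjugated with the ester would ease it too. The forecaster judged that the gain from the product would arrive only once the bonds were largely gone. That would place the transition state in the centre of the path.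

Now the calculation, beginning with the two breaking bonds. The path starts from C9-C2 at 1.53 Å at the reactant end of the path and C1-O7 at 1.45 Å. For the carbon-carbon bond the calculation then places C9-C2 at 1.84 Å at the transition state. The forecast of 2.25 Å for C9-C2 is 0.41 Å longer than the calculated value. The other breaking bond appears as C1-O7 at 2.14 Å. The forecast of 2.05 Å for C1-O7 is 0.09 Å shorter than the calculated value and counts as a hit. The guess that C9-C2 would be the longer of the two bonds at the transition state does not hold.

Bond orders give a second measure, and bond orders are Wiberg bond orders in the IAO basis and charges are IAO charges, at B3LYP-D3(BJ)/def2-SVP. The bond order of C1-O7 at the transition state, 0.28, is smaller than that of C9-C2, 0.54. In the remaining ring, the bonds that end up double carry a bond order of 1.31 for C9-C4 at the transition state and a bond order of 1.37 for C8-C1, and the bond between them carries a bond order of 1.38 for C4-C8. On the departing fragment there is a bond order of 1.53 for O7-C2.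

How far has each breaking bond come? C9-C2 stands at 42% of its change in bond order, and C1-O7 stands at 69% of its change in bond order. The calculation assigns a synchronicity of 0.76 at the transition state. The path has a single stage. The two breaking bonds have made 55% of their change in bond order on average at the transition state. The blind forecast that the transition state would be central holds: the transition state is central.

The energy comes at the end of this reading. Unless something else is named, an energy here is a free energy (harmonic, 1 M) at ωB97M-V/def2-TZVP on geometries from B3LYP-D3(BJ)/def2-SVP in the gas phase, and a barrier is counted from the minimum at the reactant end of the path. Across the whole step the calculation gives a -13.0 kcal/mol reaction energy in free energy (harmonic, 1 M) between the minima at the two ends of the path at ωB97M-V/def2-TZVP//B3LYP-D3(BJ)/def2-SVP in the gas phase. Reaching the transition state takes a barrier in free energy (harmonic, 1 M) above the minimum at the reactant end of the path at ωB97M-V/def2-TZVP//B3LYP-D3(BJ)/def2-SVP in the gas phase that comes to 35.5 kcal/mol. The blind forecast of 31.0 kcal/mol for the barrier in free energy (harmonic, 1 M) above the minimum at the reactant end of the path at ωB97M-V/def2-TZVP//B3LYP-D3(BJ)/def2-SVP in the gas phase lies 4.5 kcal/mol under the calculated value.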